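Bonds to track in `CCC[CH2:9][OH:6].COC[C:3](C(F)F)=[O:1]>>CCC[CH:9]=[O:6].COC[C@H:3](C(F)F)[OH:1]`: H9-C3 forms, H6-O1 forms, H9-C9 breaks, O6-H6 breaks. So H9 goes from C9 over to C3, and H6 goes from O6 over to O1. C9-O6 rises to a double bond and C3-O1 drops to a single bond. The alcohol `CCC[CH2:9][OH:6]` hands over both hydrogens and ends as the aldehyde `CCC[CH:9]=[O:6]`; the ketone `COC[C:3](=[O:1])C(F)F`, with a difluoromethyl group and a methoxymethyl group on C3, takes them up and becomes the alcohol `COC[C@@H:3]([OH:1])C(F)F`. C3 carries four different groups in that product, the former H9 and O1 among them. These changes are drawn as the same step. The step drawn here, read from left to right, is an uncatalysed transfer of two hydrogens from an alcohol to a carbonyl group.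

How high is the barrier of this step? And once there is a number, how far does it move when the kind of energy, the level of theory or the medium is swapped? Where does the step end up?

Before any number, the convention for these notes: unless something else is named, barriers are counted from the separated molecules and given in electronic energy, in the gas phase, at ωB97M-V/def2-TZVP//B3LYP-D3(BJ)/def2-SVP. On that footing the calculation gives a barrier of 24.7 kcal/mol in electronic energy above the separated molecules at ωB97M-V/def2-TZVP//B3LYP-D3(BJ)/def2-SVP in the gas phase. That is the bare electronic number, the starting rung. Next rung, zero-point energy: the same saddle point comes out with a barrier of 22.1 kcal/mol in electronic energy with zero-point energy above the separated molecules at ωB97M-V/def2-TZVP//B3LYP-D3(BJ)/def2-SVP in the gas phase. Enthalpy is the rung after that, and here the calculation has a barrier of 21.4 kcal/mol in enthalpy above the separated molecules at ωB97M-V/def2-TZVP//B3LYP-D3(BJ)/def2-SVP in the gas phase. The free energy of activation is the difference in Gibbs free energy between the saddle point and the starting molecules at a chosen temperature and standard state. On that scale the step carries a barrier of 35.1 kcal/mol in free energy (harmonic, 1 atm) above the separated molecules at ωB97M-V/def2-TZVP//B3LYP-D3(BJ)/def2-SVP in the gas phase. The low modes get separate handling in a barrier of 35.9 kcal/mol in free energy (low modes after Grimme, 1 atm) above the separated molecules at ωB97M-V/def2-TZVP//B3LYP-D3(BJ)/def2-SVP in the gas phase. Last rung, the standard state: the two remaining entries are a barrier of 33.2 kcal/mol in free energy (harmonic, 1 M) above the separated molecules at ωB97M-V/def2-TZVP//B3LYP-D3(BJ)/def2-SVP in the gas phase and a barrier of 34.0 kcal/mol in free energy (low modes after Grimme, 1 M) above the separated molecules at ωB97M-V/def2-TZVP//B3LYP-D3(BJ)/def2-SVP in the gas phase.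

Now keep the geometries fixed and swap the method for the energy. The barrier in electronic energy above the separated molecules in the gas phase, always with the saddle point and the minima on both sides as optimised at B3LYP-D3(BJ)/def2-SVP, comes to 14.8 kcal/mol at B3LYP-D3(BJ)/def2-SVP, 24.1 kcal/mol at B3LYP/6-31G(d), 13.1 kcal/mol at PBE0-D3(BJ)/def2-SVP and 24.7 kcal/mol at ωB97M-V/def2-TZVP. Against the geometry's own level, two shifts are worth writing down. With B3LYP-D3(BJ)/def2-SVP as the reference, B3LYP/6-31G(d)//B3LYP-D3(BJ)/def2-SVP gives a barrier, counted from the separated molecules, that is 9.3 kcal/mol higher, in electronic energy in the gas phase. With B3LYP-D3(BJ)/def2-SVP as the reference, PBE0-D3(BJ)/def2-SVP//B3LYP-D3(BJ)/def2-SVP gives a barrier, counted from the separated molecules, that is 1.7 kcal/mol lower, in electronic energy in the gas phase.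

Solvent comes last, in two continuum models for each of two solvents. Acetonitrile first. At B3LYP-D3(BJ)/def2-SVP, in electronic energy, a conductor-like polarizable continuum model of acetonitrile in place of the gas phase raises the barrier, counted from the separated molecules, by 3.0 kcal/mol. At B3LYP-D3(BJ)/def2-SVP, in electronic energy, the SMD (solvation model based on density) continuum model of acetonitrile in place of the gas phase raises the barrier, counted from the separated molecules, by 2.3 kcal/mol. Then toluene. At B3LYP-D3(BJ)/def2-SVP, in electronic energy, a conductor-like polarizable continuum model of toluene in place of the gas phase raises the barrier, counted from the separated molecules, by 1.7 kcal/mol. At B3LYP-D3(BJ)/def2-SVP, in electronic energy, the SMD (solvation model based on density) continuum model of toluene in place of the gas phase raises the barrier, counted from the separated molecules, by 1.4 kcal/mol.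

That leaves where the step leads. The step has a reaction energy of -6.7 kcal/mol in electronic energy between the minima at the two ends of the path at B3LYP-D3(BJ)/def2-SVP in the gas phase. It also has a reaction energy of -6.8 kcal/mol in electronic energy between the minima at the two ends of the path at ωB97M-V/def2-TZVP//B3LYP-D3(BJ)/def2-SVP in the gas phase.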